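Which bonds have to be made and broken in `F/C=C/[CH:2]=[CH:7]\[CH:9]=[C:3](\Cl)[CH3:5]>>F/C=C/[CH2:2]/[CH:7]=[CH:9]\[C:3](Cl)=[CH2:5]`?

The step drawn here, read from left to right, is a [1,5]-sigmatropic hydrogen shift.

H5-C2 has to form and H5-C5 has to break. The reactant is an open-chain triene with three carbon-carbon double bonds in a row, each separated from the next by one single bond. C2 and C7 share one of these double bonds, C9 and C3 share the second, and the third stands in the fluorovinyl group on C2. The five labelled carbons form an unbranched stretch: C5, C3, C9, C7, C2. C5 is a methyl group on C3, and H5 is one of its three hydrogens. C3 bears the chlorine atom and no hydrogen. C9 and C7 bear one hydrogen each and are joined by a single bond. C2 bears one hydrogen and the fluorovinyl group, whose outer carbon holds the fluorine atom.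

The hydrogen H5 is bonded to C5 in the reactant and to C2 in the product. The carbon skeleton stands unchanged, and the remaining changes lie in the bond orders along the stretch. C5-C3 rises to a double bond, C3-C9 drops to a single bond, C9-C7 rises to a double bond, and C7-C2 drops to a single bond. The product is again an open chain, with a terminal methylene C5 double-bonded to the chlorine-bearing C3, a new double bond C9-C7, and C2 as a saturated carbon with two hydrogens, the former H5 among them, joined by single bonds to C7 and to the fluorovinyl group.

Both barriers count from the reactant at its lowest located minimum, at B3LYP-D3(BJ)/def2-SVP in the gas phase, with geometries and harmonic frequencies of that level; in this class one molecule passes through the saddle point. Vibrations keep half a quantum each even at absolute zero: the zero-point energy; its change on the way to the saddle point goes into the barrier. 43.7 kcal/mol in electronic energy, 40.6 kcal/mol with zero-point energy: a correction of -3.1 kcal/mol. In the 610 reactions counted for this class the median correction is -3.0 kcal/mol, four in five from -3.5 kcal/mol to -2.4 kcal/mol. Among these reactions a correction of -3.0 kcal/mol brought the electronic barrier to the one with zero-point energy, within a margin of 0.6 kcal/mol, in at least four cases in five. What the median correction gives here, 40.7 kcal/mol, misses the computed 40.6 kcal/mol by 0.1 kcal/mol: inside the margin.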